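The chloro member: `Cl/[CH:1]=[CH:4]/[CH2:5][SiH3:3]>>Cl[C@@H:1]([SiH3:3])[CH:4]=[CH2:5]`. The 4-(trifluoromethyl)phenyl member: `FC(F)(F)c1ccc(/[CH:1]=[CH:4]/[CH2:5][SiH3:3])cc1>>FC(F)(F)c1ccc([C@@H:1]([CH:4]=[CH2:5])[SiH3:3])cc1`. Read from left to right, both reactions drawn here are of one class: each is a 1,3-silyl shift of an allylsilane.

The single change between the two structures is the group on C1: a chlorine atom in the chloro member, and in the 4-(trifluoromethyl)phenyl member a benzene ring, bonded to C1 through one ring carbon and carrying a trifluoromethyl group on the ring carbon para to it. The rest of the chain is common to both reactants. C1 is doubly bonded to C4, C4 is singly bonded to C5, and C5, a methylene carbon, holds the silyl group through Si3, which bears three hydrogens. In both reactions the Si3-C1 bond forms and the Si3-C5 bond breaks. C5-C4 rises to a double bond and C4-C1 drops to a single bond. The varied group stands on a reacting atom itself: C1 gains the bond to Si3 and keeps that group. In each product C4 and C5 make up a terminal vinyl group on C1, and C1 is a stereocentre with four different substituents: hydrogen, the silyl group, the vinyl group and the varied group.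

Either member's barrier starts from the reactant at its lowest located minimum; no structure is optimised anew for either level: the geometries are those of B3LYP-D3(BJ)/def2-SVP; the kind of energy and the medium stay the same throughout: electronic energy, in the gas phase; a gap is called only where it is larger than 1.0 kcal/mol. At B3LYP/def2-SVP the calculation gives 53.5 kcal/mol for the chloro member and 49.7 kcal/mol for the 4-(trifluoromethyl)phenyl member: the 4-(trifluoromethyl)phenyl member has the lower one, by 3.8 kcal/mol. At B3LYP-D3(BJ)/def2-SVP the barrier is 52.1 kcal/mol for the chloro member and 47.5 kcal/mol for the 4-(trifluoromethyl)phenyl member, a gap of 4.6 kcal/mol with the 4-(trifluoromethyl)phenyl member as the lower. Between B3LYP/def2-SVP and B3LYP-D3(BJ)/def2-SVP the two barriers move by -1.4 kcal/mol (the chloro member) and -2.2 kcal/mol (the 4-(trifluoromethyl)phenyl member); with its sign, as the 4-(trifluoromethyl)phenyl member's barrier less the chloro member's, the gap reads -3.8 kcal/mol and then -4.6 kcal/mol: a move of 0.8 kcal/mol. For the 245 pairs counted in this class, which 186 reactions make up, 2.0 kcal/mol is the median size of a barrier's move and 0.4 kcal/mol that of a gap's; eight of ten gaps move by 0.8 kcal/mol or less; the order that is called at B3LYP/def2-SVP, in 158 pairs, stands at B3LYP-D3(BJ)/def2-SVP in 145, is turned round in none and is too close to call in 13; this pair is among those counted. If a further pair of this class is in question, the gap at B3LYP-D3(BJ)/def2-SVP is estimated as the gap at B3LYP/def2-SVP, plus or minus 0.8 kcal/mol in eight cases of ten; the barriers themselves move at least twice as far: 2.0 kcal/mol in the median against 0.4 kcal/mol; the 0.8 kcal/mol comes from the spread of the gaps' moves and holds nothing of the error of either level. The gap of this pair moves by 0.8 kcal/mol, which lies within the 0.8 kcal/mol of eight in ten; and the order stands: the lower barrier is the 4-(trifluoromethyl)phenyl member's at B3LYP/def2-SVP and at B3LYP-D3(BJ)/def2-SVP.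

How often such an estimate holds was counted on some computed cases of the class; for further cases it may hold less often.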